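`COC(=O)[N-:4][N+:5](C)=[CH2:7].C[C:1](C=O)=[CH2:9]>>COC(=O)[N:4]1[N:5](C)[CH2:7][C@:1](C)(C=O)[CH2:9]1`

`COC(=O)[N-:4][N+:5](C)=[CH2:7].CC(=O)[C:1](C)=[CH2:9]>>COC(=O)[N:4]1[N:5](C)[CH2:7][C@:1](C)(C(C)=O)[CH2:9]1`

The pair shown is made of two reactions of a single class: from left to right as drawn, a 1,3-dipolar cycloaddition of an azomethine imine to an alkene each time.

The formyl member has a formyl group on C1 where the acetyl member has an acetyl group: a methyl group stands in place of the hydrogen on the carbonyl carbon of that group. On the left-hand side of each reaction stand two separate molecules. One is the azomethine imine, the same in both members: N5 carries a methyl group and a formal positive charge and is double-bonded to the methylene carbon C7, while N4 carries a formal negative charge and a methoxycarbonyl group. The other is the alkene, in which C1 carries a methyl group and the formyl or acetyl group and is double-bonded to the methylene carbon C9. On the right-hand side stands one molecule with no formal charges, built on a five-membered ring. The ring runs through N4, N5, C7, C1 and C9. The right-hand side has two bonds that the left-hand side lacks, C7-C1 and N4-C9. C7-N5 drops to a single bond, and C1-C9 drops to a single bond. On the left-hand side the changed group sits on C1, an atom of the double bond C1-C9; on the right-hand side it sits on C1 as a ring atom bonded to C7 and C9. C1 is an atom whose bonds change, so the group stands directly on such an atom.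

Neither the level nor the medium changes: each number is a reaction energy at B3LYP-D3(BJ)/def2-SVP in the gas phase; the structures of reactants and products were optimised once, at B3LYP-D3(BJ)/def2-SVP, and their harmonic frequencies come from that level too; lower means more negative or less positive, and a lower member is named only where the two differ by more than 1.0 kcal/mol; for both members the reaction energy is taken between the separate, relaxed molecules of the two sides, right-hand side less left-hand side; a molecule's zero-point-corrected energy takes in, beside the electronic energy, the energy that its harmonic vibrations keep at absolute zero. In electronic energy, -44.1 kcal/mol is computed as the reaction energy of the formyl member, -43.1 kcal/mol as that of the acetyl member; the two differ by 1.0 kcal/mol: too close to call. The formyl member's reaction energy in the zero-point-corrected energy amounts to -39.9 kcal/mol, the acetyl member's to -38.6 kcal/mol; the difference comes to 1.3 kcal/mol, and the lower value belongs to the formyl member. On paper, the acetyl member's reaction forwards and the formyl member's backwards add up to an exchange, whose energy is the acetyl member's reaction energy less the formyl member's. As the kind of energy changes, the formyl member's reaction energy shifts by +4.2 kcal/mol, the acetyl member's by +4.5 kcal/mol; the difference was +1.0 kcal/mol and becomes +1.3 kcal/mol: a change of 0.3 kcal/mol. From 146 reactions of this class 113 pairs were formed and counted: the median shift of a reaction energy is 4.8 kcal/mol in size, the median change of a difference 0.3 kcal/mol; eight in ten differences change by 0.5 kcal/mol or less; of 82 pairs with a lower member in electronic energy, that member is still the lower in the zero-point-corrected energy in 77, the other one in none, and the call is too close in 5; this pair was itself counted. In the case of one more pair from this class, carry the difference in electronic energy over unchanged; eight times out of ten the difference in the zero-point-corrected energy lies within 0.5 kcal/mol of that; of the 82 ranked pairs the ranking survives in 77; for a single reaction energy the median shift is 4.8 kcal/mol, two times the difference's 0.3 kcal/mol or more; agreement between the two settings is counted; the accuracy of the harmonic treatment is a separate matter. Held against that rule, this pair's difference changes by 0.3 kcal/mol, within the rule's 0.5 kcal/mol; no ranking can be given in electronic energy; in the zero-point-corrected energy the formyl member is the lower.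

How often such an estimate holds was counted on some computed cases of the class; for further cases it may hold less often.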